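Let us start with what the drawing shows. Here is the reactant, `N#C[C:4]([CH2:6][O:2][CH:8]=[CH2:7])=[CH2:1]`. The cyano group sits on C4, the inner carbon of the alkene C4-C1, and C1 is a plain methylene end. C4 also carries the methylene C6, and C6 is bonded to the ether oxygen O2. On the other side of O2 we have a vinyl group: C8 is attached to the oxygen, and C7 is its terminal methylene.

Now we look at the product, `N#C[C:4](=[CH2:6])[CH2:1][CH2:7][CH:8]=[O:2]`, and read off what has to change. C7-C1 forms, joining the two methylene ends. O2-C6 breaks, so the ether link is gone. C8-O2 rises to a double bond, which gives the aldehyde, and C6-C4 rises to a double bond, so the alkene next to the cyano group now points toward C6. C7-C8 drops to a single bond, and C4-C1 drops to a single bond. The cyano group stays on C4 throughout. In the calculation the reacting atoms at the saddle point form a ring of six atoms, in a chair shape, and the geometries come from B3LYP-D3(BJ)/def2-SVP.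

So we have one set of optimised structures, and every other level is a single point on them. What do we want to know? How high is the barrier at the level of the geometries? What does each of the other levels give for it? And what do they give for the reaction energy?

Before we write any energy on the board, our convention: energies are given in electronic energy at B3LYP-D3(BJ)/def2-SVP in the gas phase, unless something else is named, and a barrier is counted from the reactant at its lowest located minimum.

For the barriers, on the geometries optimised at B3LYP-D3(BJ)/def2-SVP, the saddle point's and those of the minima on both sides, the barrier in electronic energy above the reactant at its lowest located minimum in the gas phase comes to 27.0 kcal/mol at B3LYP-D3(BJ)/def2-SVP, 29.8 kcal/mol at B3LYP/def2-SVP, 31.1 kcal/mol at M06-2X/def2-TZVP and 32.1 kcal/mol at ωB97M-V/def2-SVP.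

The reaction energies get their own corner of the board. At the geometry's own level we have a reaction energy of -18.2 kcal/mol in electronic energy between the separate, relaxed molecules of the two sides at B3LYP-D3(BJ)/def2-SVP in the gas phase. Next we write down a reaction energy of -17.5 kcal/mol in electronic energy between the separate, relaxed molecules of the two sides at B3LYP/def2-SVP//B3LYP-D3(BJ)/def2-SVP in the gas phase. Then there is a reaction energy of -16.1 kcal/mol in electronic energy between the separate, relaxed molecules of the two sides at M06-2X/def2-TZVP//B3LYP-D3(BJ)/def2-SVP in the gas phase. The last entry in this corner is a reaction energy of -19.0 kcal/mol in electronic energy between the separate, relaxed molecules of the two sides at ωB97M-V/def2-SVP//B3LYP-D3(BJ)/def2-SVP in the gas phase.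

Now the shifts against the geometry's own level, in the same order of levels. To begin, going from B3LYP-D3(BJ)/def2-SVP to B3LYP/def2-SVP//B3LYP-D3(BJ)/def2-SVP, in electronic energy in the gas phase, raises the barrier, counted from the reactant at its lowest located minimum, by 2.7 kcal/mol. Next, going from B3LYP-D3(BJ)/def2-SVP to M06-2X/def2-TZVP//B3LYP-D3(BJ)/def2-SVP, in electronic energy in the gas phase, raises the barrier, counted from the reactant at its lowest located minimum, by 4.1 kcal/mol. And finally, going from B3LYP-D3(BJ)/def2-SVP to ωB97M-V/def2-SVP//B3LYP-D3(BJ)/def2-SVP, in electronic energy in the gas phase, raises the barrier, counted from the reactant at its lowest located minimum, by 5.1 kcal/mol.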